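How far along its path does the saddle point of this step lie, and where does that stand among the steps of its class?

Start with the bonds that have to be made and changed, and read them off the labels of the reaction as drawn: `C[N-:9][N+:8]#[C:2]C(F)(F)F.C[CH:5]=[CH2:6]>>C[N:9]1[N:8]=[C:2](C(F)(F)F)[C@@H:5](C)[CH2:6]1`. The step drawn here, read from left to right, is a 1,3-dipolar cycloaddition of a nitrile imine to an alkene.

Two bonds form in this step. C2-C5 is a new bond that joins the carbon of the nitrile imine to the inner carbon of the alkene. N9-C6 is a new bond that joins the terminal nitrogen of the nitrile imine to the methylene end of the alkene. C2-N8, drawn as a triple bond on the left, drops to a double bond. C5-C6, the double bond of the alkene, drops to a single bond. Between N9 and N8 the drawing has a single bond on both sides of the arrow.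

Now look at what the reacting atoms carry. The nitrile imine is a chain of three reacting atoms: N9, N8 and C2. N9 bears a methyl group and a formal negative charge. N8, in the middle, bears a formal positive charge and has no substituent of its own. C2 bears a trifluoromethyl group. The alkene is propene: C5 bears a methyl group and one hydrogen, and C6 is a methylene end with two hydrogens.

The product is a five-membered ring, and its atoms run N9, N8, C2, C5, C6 and back to N9. It has no formal charges. N9 keeps its methyl group and is now bonded to C6 as well as to N8. C2 keeps its trifluoromethyl group and stands in a double bond to N8. C5 keeps its methyl group and is a stereocentre, drawn with one configuration. The methyl group on C5 and the trifluoromethyl group on C2 therefore sit on neighbouring ring atoms, and C6 stands between C5 and N9.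

At the saddle point the reacting atoms form a ring of five atoms. The path was followed from there down to both ends, and C2-C5 and N9-C6 are the bonds to watch along it.

Energies are electronic, at B3LYP-D3(BJ)/def2-SVP in the gas phase, counted from the complex of the two partners; how far a bond has come means the share made of its change in Wiberg bond order between the path's two ends. 8.0 kcal/mol up to the saddle point, -65.0 kcal/mol from end to end of the path. At the saddle point C2-C5 measures 2.36 Å (bond order 0.23) and N9-C6 measures 2.44 Å (bond order 0.21). At the saddle point the two forming bonds have come 22% of their way on the mean; its class, 273 steps computed alike, has a median of 23%, with eight of ten from 19% to 26%: this step lies inside that span. Cut in two at their median reaction energy, -56.0 kcal/mol, these steps part so: the more downhill half has its saddle points at a median of 22%, the other half at 25%: in this class the bonds have come less far at the saddle points of the more downhill steps; this step is of the more downhill half. Taken class by class, 87 classes computed alike: the classes' saddle points lie at a median of 27% in the third with the most downhill median reaction energies (-107.9 kcal/mol to -31.5 kcal/mol), 39% in the middle third, 51% in the third at the uphill end (-9.5 kcal/mol to +39.7 kcal/mol); this step's class, at -56.0 kcal/mol, belongs to the first third; for related steps textbooks know this direction, the more downhill the earlier the saddle point, as the Hammond postulate. Within 4 points of the median of this step's class: there lie eight of ten or more of its steps, and so much a next step of the class has to allow for; less far the more downhill that next step is.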